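For the step `C[CH:5](C)[CH:4]=O.CC(C)(N)[NH2:2]>>CC(C)(N)[NH:2][CH:4]=O.C[CH2:5]C`, what barrier and what reaction energy does the calculation give at each of three levels of theory on one set of optimised structures?

Two bonds have to be made and two broken: N2-C4 forms, H2-C5 forms, N2-H2 breaks and C5-C4 breaks. C4 is the carbonyl carbon of `C[CH:5](C)[CH:4]=O`, and it is bonded to C5, the carbon that carries the two methyl groups. N2 is one of the two amino nitrogens of `CC(C)(N)[NH2:2]`, and H2 is one of its hydrogens. C4 therefore exchanges C5 for N2 as a partner, while H2 passes from N2 to C5. This gives `CC(C)(N)NC=O` and `CCC`. At the saddle point the reacting atoms form a ring of four atoms.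

The saddle point and the minima on both sides were optimised at B3LYP-D3(BJ)/def2-SVP in gas phase, and each other level is a single point on those geometries. Two questions are open. How high is the barrier at each level? How far does each level stand from the geometry's own level?

Barriers are counted from the separated molecules; unless something else is named they are given in electronic energy, in the gas phase, at B3LYP-D3(BJ)/def2-SVP. The geometry's own level gives a barrier of 57.8 kcal/mol in electronic energy above the separated molecules at B3LYP-D3(BJ)/def2-SVP in the gas phase. For the overall step it gives a -17.8 kcal/mol reaction energy in electronic energy between the separate, relaxed molecules of the two sides at B3LYP-D3(BJ)/def2-SVP in the gas phase.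

Next comes B3LYP/def2-SVP, which shares its basis set with the geometry's own level. The single point there gives a barrier of 64.8 kcal/mol in electronic energy above the separated molecules at B3LYP/def2-SVP//B3LYP-D3(BJ)/def2-SVP in the gas phase. The overall step comes to a -17.6 kcal/mol reaction energy in electronic energy between the separate, relaxed molecules of the two sides at B3LYP/def2-SVP//B3LYP-D3(BJ)/def2-SVP in the gas phase. Going from B3LYP-D3(BJ)/def2-SVP to B3LYP/def2-SVP//B3LYP-D3(BJ)/def2-SVP, in electronic energy in the gas phase, raises the barrier, counted from the separated molecules, by 7.0 kcal/mol.

The remaining level is ωB97M-V/def2-TZVP, which differs from the other two in functional and in basis set. Its single point gives a barrier of 65.8 kcal/mol in electronic energy above the separated molecules at ωB97M-V/def2-TZVP//B3LYP-D3(BJ)/def2-SVP in the gas phase. The overall step comes to a -14.1 kcal/mol reaction energy in electronic energy between the separate, relaxed molecules of the two sides at ωB97M-V/def2-TZVP//B3LYP-D3(BJ)/def2-SVP in the gas phase. Going from B3LYP-D3(BJ)/def2-SVP to ωB97M-V/def2-TZVP//B3LYP-D3(BJ)/def2-SVP, in electronic energy in the gas phase, raises the barrier, counted from the separated molecules, by 8.0 kcal/mol.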